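`c1c2[CH2:6][C@H:3](Nc2ccc1)[C:7]([N:1]1[CH2:5][C@@H](N(C(=O)[CH2:4]1)Cc1cccc(c1)C(F)(F)F)CCc1ccccc1)=[O:2]`

The carbonyl carbon C7 bears O2 and C3, a ring carbon of an indoline, while the ring nitrogen N1 of a six-membered lactam carries the methylenes C4 and C5: `c1c2[CH2:6][C@H:3](Nc2ccc1)[C:7]([N:1]1[CH2:5][C@@H](N(C(=O)[CH2:4]1)Cc1cccc(c1)C(F)(F)F)CCc1ccccc1)=[O:2]`. The step is a turn about the bond from carbon to nitrogen of a tertiary amide. The moving bond C7-N1 links the two ring systems. A neural network potential named OrbMol v2 produced coordinates and energies.

The forecaster saw a note on the starting form, the drawing and the kind of step, and no number. It took C7-N1 for an ordinary tertiary amide link whose partial double bond had to be broken, at somewhat less cost than in a simple dimethyl amide. Its reasons were that the branched carbon C3 crowded the planar forms and raised the ground state, and that N1 was a slightly poorer donor with C4 next to the electron-withdrawing lactam carbonyl. A weak contact between the indoline nitrogen-hydrogen and O2, partly lost at the saddle, was thought to keep the barrier from falling much further. The two planar forms differed only in which methylene, C4 or C5, lay beside O2, and the forecaster judged that difference small and remote, arising through the phenethyl branch next to C5 and the lactam carbonyl next to C4. Dipole alignment and ring pucker counted as minor terms, and it settled on a near-balance with the end form slightly higher, the start being the reference minimum. At the saddle it pictured the nitrogen lone pair leaving conjugation and N1 pyramidalising, with C7-N1 stretching.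

Gas-phase electronic energy is meant, measured from the starting form. The step climbs a 12.1 kcal/mol barrier. The barrier is that of a single starting conformer. The guess of 15.5 kcal/mol for the barrier proved 3.4 kcal/mol too high. The same summit gives 10.0 kcal/mol for the reverse step. Counted from the start, the final form is 2.1 kcal/mol higher. For the end minus the start the guess came to 0.4 kcal/mol, 1.7 kcal/mol too low.

C4 and C5 trade places: C4 is on the side of O2 in the form it leaves, C5 in the form it reaches. At the saddle point the torsion angle O2-C7-N1-C4 comes to 60°; it is about 0° in the form it leaves and about -170° in the form it reaches. In the form it leaves the torsion angle O2-C7-N1-C5 is about -170°, at the saddle point -63°, in the form it reaches about -10°. At the saddle point C4 and C5 straddle the carbonyl plane and lean toward O2. Just one of the two paths over the top was calculated. C7-N1 is 1.44 Å at the saddle point, against 1.37 Å in the form it leaves and 1.36 Å in the form it reaches. The forecast of 1.44 Å for the axis at the transition state met the computed value. The sum of the three bond angles at N1 goes from 359° in the form it leaves to about 335° at the saddle and to 358° in the form it reaches. In the form it leaves C7-O2 is 1.22 Å, at the saddle point 1.20 Å, in the form it reaches 1.23 Å. C7-C3 moves from 1.54 Å in the form it leaves to 1.52 Å in the transition structure and to 1.54 Å in the form it reaches. C7-C3 turns as well on the way. The torsion O2-C7-C3-C6 goes from about -5° in the form it leaves to -87° at the saddle point and to about -175° in the form it reaches. OrbMol v2 was built to copy ωB97M-V with def2-TZVPD.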